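At the sight of `COc1ccc([CH:2]=[N+:1]=[N-:3])cc1.FC[C:6]#[CH:5]>>COc1ccc([C@@H:2]2[N:1]=[N:3][C:6](CF)=[CH:5]2)cc1`, the forecaster thought that the diazo carbon C2 would be the nucleophilic end of the dipole. The step drawn here, read from left to right, is a 1,3-dipolar cycloaddition of a diazo compound to an alkyne. Partner A is `COc1ccc([CH:2]=[N+:1]=[N-:3])cc1`, which bears N1, C2 and N3, and partner B is `[CH:5]#[C:6]CF`, which bears C5 and C6.

What must change, as drawn? C2 carries a hydrogen and the para-methoxyphenyl ring. N1 stands between C2 and N3 with its formal positive charge, and N3 has the formal negative charge. C5 is the terminal alkyne carbon, and C6 holds the fluoromethyl group. Two bonds form, C2-C5 and N3-C6, and they close a ring of five atoms: C2, N1, N3, C6 and C5. C2-N1 drops to a single bond. C5-C6 is a triple bond on the left of the arrow and a double bond on the right.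

How high should the barrier be? The forecaster reasoned that the para-methoxyphenyl group would push electron density into C2. It reasoned that this donor should bring the barrier down. The forecaster thought that the fluoromethyl group on C6 would help only a little. The forecaster argued that diazo compounds should be reactive dipoles, but that alkynes would carry a distortion cost. The forecaster concluded that the barrier should stand as a balance of these effects.

What should the transition state look like? The forecaster judged that the electronic bias would be real but not strong. It expected a single concerted passage with the two new bonds unequally advanced. The forecaster reasoned that C2-C5 would be further along than N3-C6, so that N3-C6 should be the longer distance. The forecaster reasoned that a strongly exothermic step should have both forming bonds long at the transition state. The forecaster concluded that the position would be early.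

What does the climb cost? The setting, unless another is named: electronic energy with zero-point energy, ωB97M-V/def2-TZVP//B3LYP-D3(BJ)/def2-SVP, the gas phase, with a barrier measured from the separated molecules. For the whole step the calculation has a reaction energy of -51.5 kcal/mol between the separate, relaxed molecules of the two sides, in electronic energy with zero-point energy at ωB97M-V/def2-TZVP//B3LYP-D3(BJ)/def2-SVP in the gas phase. Of the two frontier pairings, the gap from the HOMO of partner A to the LUMO of partner B at B3LYP-D3(BJ)/def2-SVP, 5.3 eV, is smaller than the gap from the HOMO of partner B to the LUMO of partner A at B3LYP-D3(BJ)/def2-SVP, 6.3 eV.

The cost of reaching the saddle point divides into distortion and interaction. The 16.2 kcal/mol of electronic energy to distort partner A, the 7.8 kcal/mol of electronic energy to distort partner B and the electronic interaction energy of -14.9 kcal/mol between them add up to the barrier of 9.1 kcal/mol in electronic energy above the separated molecules at B3LYP-D3(BJ)/def2-SVP in the gas phase. The climb itself comes to a 13.3 kcal/mol barrier above the separated molecules, in electronic energy with zero-point energy at ωB97M-V/def2-TZVP//B3LYP-D3(BJ)/def2-SVP in the gas phase. The blind forecast of 12.0 kcal/mol for the barrier in electronic energy with zero-point energy above the separated molecules at ωB97M-V/def2-TZVP//B3LYP-D3(BJ)/def2-SVP in the gas phase was 1.3 kcal/mol too low, which counts as a hit.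

How long are the two new bonds at the saddle point? The optimised structure has a C2-C5 distance of 2.20 Å at the transition state. The forecast of 2.25 Å for C2-C5 was 0.05 Å too long, which counts as a hit. Across the ring, the same structure has an N3-C6 distance of 2.36 Å. The forecast of 2.55 Å for N3-C6 was 0.19 Å too long. The finished ring has a C2-C5 distance of 1.50 Å at the product end of the path and an N3-C6 distance of 1.43 Å.

How far has the bonding come at that point? The bond orders are of Wiberg's kind, in the IAO basis and the charges are IAO charges, at B3LYP-D3(BJ)/def2-SVP. The forming bonds appear with a C2-C5 bond order of 0.31 at the transition state and an N3-C6 bond order of 0.23. The bonds already present stand at a C2-N1 bond order of 1.27, a C5-C6 bond order of 2.55 and an N1-N3 bond order of 2.28. Between the partners, charge has moved: partner A has given up 0.12 e of charge at the transition state, and partner B has taken up 0.12 e of charge at the transition state. C2-C5 has made 30% of its change in bond order at the transition state, and N3-C6 has made 21% of its change in bond order. The calculation also assigns the structure a synchronicity of 0.82 at the transition state. On average the two forming bonds stand at 26% of their change in bond order at the transition state. The blind forecast that the transition state would be early holds: the transition state is early.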